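The forecaster could see the structures, the bonds that change, the level and the medium, and it could see no number of the calculation. It had no energy, no length and no bond order to lean on.

The reaction as drawn is `COC/[N:9]=[C:5](\C)[CH:1]=[C:6](C)[CH3:8]>>COC[NH:9]/[C:5](C)=[CH:1]\[C:6](C)=[CH2:8]`.

The step drawn here, read from left to right, is a [1,5] sigmatropic shift of hydrogen from a methyl group, cis to the imine carbon and facing the lone pair of nitrogen, to the nitrogen of a 1-azadiene, giving a dienamine.

What does the drawing give away? H8 sits on C8, a methyl carbon attached to C6. From C6 the chain runs through C1 and C5 to N9, which carries the methoxymethyl group. H8-C8 breaks and H8-N9 forms. In the chain, C5-N9 drops to a single bond and C6-C1 drops to a single bond, while C1-C5 rises to a double bond and C8-C6 rises to a double bond. The drawing leaves open what all this costs and how far each bond has come at the saddle point.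

How high should the climb be? The forecaster reasoned that the hydrogen would have to bridge two atoms through a cyclic array of H8, C8, C6, C1, C5 and N9, and that this would cost energy. It thought a nitrogen acceptor with its lone pair would ease the shift relative to an all-carbon diene. The forecaster argued that the conjugation of the imine in the reactant would work the other way. The forecaster judged the balance of the two and settled on a single figure for the barrier.

Where should the hydrogen stand at the saddle point? The forecaster pictured it roughly midway between C8 and N9. It reasoned that the breaking bond and the forming bond would have comparable lengths and that the saddle point would be central.

What does the path look like in the calculation? The path has a single stage, and its saddle point carries a single imaginary frequency of 1741i cm-1.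

Unless something else is named, an energy here is an electronic energy at PBE0-D3(BJ)/def2-SVP on geometries from B3LYP-D3(BJ)/def2-SVP in the gas phase and a barrier is counted from the minimum at the reactant end of the path.

What separates the two ends of the path? The step closes with a reaction energy that comes to -2.9 kcal/mol between the minima at the two ends of the path, in electronic energy at PBE0-D3(BJ)/def2-SVP//B3LYP-D3(BJ)/def2-SVP in the gas phase.

How high is the saddle point? With the saddle point and the minima on both sides kept as optimised at B3LYP-D3(BJ)/def2-SVP, the barrier in electronic energy above the minimum at the reactant end of the path in the gas phase comes to 20.9 kcal/mol at B3LYP-D3(BJ)/def2-SVP, 24.8 kcal/mol at B3LYP-D3(BJ)/6-31G(d), 24.8 kcal/mol at M06-2X/6-311+G(d,p), 24.2 kcal/mol at ωB97X-D/6-311+G(d,p) and 18.9 kcal/mol at PBE0-D3(BJ)/def2-SVP. The blind forecast of 31.0 kcal/mol for the barrier in electronic energy above the minimum at the reactant end of the path at PBE0-D3(BJ)/def2-SVP//B3LYP-D3(BJ)/def2-SVP in the gas phase proved 12.1 kcal/mol too high.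

How long are the two bonds to the migrating hydrogen? For the bond that breaks, the calculation starts from an H8-C8 distance of 1.10 Å at the reactant end of the path and comes to an H8-C8 distance of 1.38 Å at the transition state. The forecast of 1.40 Å for H8-C8 proved 0.02 Å too long, which counts as a hit.

The bond that forms ends the path with an H8-N9 distance of 1.02 Å at the product end of the path, and the optimised saddle point has an H8-N9 distance of 1.33 Å at the transition state. The forecast of 1.33 Å for H8-N9 proved exactly right, which counts as a hit.

What do the atoms at the reacting sites carry? Bond orders are Wiberg bond orders in the IAO basis and charges are IAO charges, at B3LYP-D3(BJ)/def2-SVP. The migrating atom appears as H8 with a charge of 0.16 e at the reactant end of the path and H8 with a charge of 0.21 e at the transition state. The carbon that gives it up appears as C8 with a charge of -0.39 e at the reactant end of the path and C8 with a charge of -0.47 e at the transition state. The nitrogen that receives it appears as N9 with a charge of -0.35 e at the reactant end of the path and N9 with a charge of -0.32 e at the transition state.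

How far have the bonds come at the saddle point? The two bonds to the hydrogen stand as H8-C8 with a bond order of 0.46 and H8-N9 with a bond order of 0.43. Along the chain the structure has C8-C6 with a bond order of 1.30 and C1-C5 with a bond order of 1.32. Beside them stand C6-C1 with a bond order of 1.46 and C5-N9 with a bond order of 1.48. H8-C8 has covered 52% of the way to its product bond order, and H8-N9 has covered 48% of the way to its product bond order. H8-N9 makes up 53% of the stretching of the two forming and breaking bonds in the imaginary mode, and H8-C8 makes up 47% of the stretching of the two forming and breaking bonds in the imaginary mode. The two forming and breaking bonds have made 50% of their change in bond order on average at the transition state.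

As to the place of the saddle point along the path, the blind forecast that the transition state would be central holds: the transition state is central.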